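The question is how high the barrier of the step below stands, and by how much that number differs from one level of theory to another.

In `[CH:1]#[N+:3][NH-:4]`, C1 carries one hydrogen and is triply bonded to the positively charged N3, which is bonded to N4, and N4 carries one hydrogen and the negative charge. In `COC(=O)C[C:5]#[CH:2]`, C2 carries a hydrogen and is triply bonded to C5; C5 carries a methylene group, and the methylene group carries the methyl ester group.

The step as drawn is `[CH:1]#[N+:3][NH-:4].COC(=O)C[C:5]#[CH:2]>>COC(=O)C[c:5]1[nH:4][n:3][cH:1][cH:2]1`. The step drawn here, read from left to right, is a 1,3-dipolar cycloaddition of a nitrile imine to an alkyne. Read across the arrow, C1-C2 is a new bond and N4-C5 is a new bond, so C1, C2, C5, N4 and N3 close a ring of five atoms in the product, with the methylene group on C5 and the hydrogen still on N4.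

At the saddle point the reacting atoms form a ring of five atoms. That saddle point and the minima on both sides were optimised at B3LYP-D3(BJ)/def2-SVP; each other level below is a single point on those structures.

Three things are open. How high does the saddle point stand above the separated molecules? What is the energy of the whole step? How large is the shift in the barrier at each other level?

Unless something else is named, an energy here is an electronic energy at B3LYP-D3(BJ)/def2-SVP in the gas phase and a barrier is counted from the separated molecules. The climb to the saddle point comes out as a 2.6 kcal/mol barrier at B3LYP-D3(BJ)/def2-SVP in the gas phase, in electronic energy, above the separated molecules. For the whole step the calculation finds a -114.4 kcal/mol reaction energy at B3LYP-D3(BJ)/def2-SVP in the gas phase, in electronic energy, between the separate, relaxed molecules of the two sides.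

Now the single points, one level after another. Which barrier does the first of them give? This single point yields a 3.9 kcal/mol barrier at M06-2X/6-31G(d)//B3LYP-D3(BJ)/def2-SVP in the gas phase, in electronic energy, above the separated molecules. The whole step comes to a -120.5 kcal/mol reaction energy at M06-2X/6-31G(d)//B3LYP-D3(BJ)/def2-SVP in the gas phase, in electronic energy, between the separate, relaxed molecules of the two sides. Going from B3LYP-D3(BJ)/def2-SVP to M06-2X/6-31G(d)//B3LYP-D3(BJ)/def2-SVP, in electronic energy in the gas phase, raises the barrier, counted from the separated molecules, by 1.3 kcal/mol.

Two levels remain, and they share one basis set. The next single point yields a 4.7 kcal/mol barrier at PBE0-D3(BJ)/def2-TZVP//B3LYP-D3(BJ)/def2-SVP in the gas phase, in electronic energy, above the separated molecules. For the whole step it has a -118.3 kcal/mol reaction energy at PBE0-D3(BJ)/def2-TZVP//B3LYP-D3(BJ)/def2-SVP in the gas phase, in electronic energy, between the separate, relaxed molecules of the two sides. Going from B3LYP-D3(BJ)/def2-SVP to PBE0-D3(BJ)/def2-TZVP//B3LYP-D3(BJ)/def2-SVP, in electronic energy in the gas phase, raises the barrier, counted from the separated molecules, by 2.1 kcal/mol.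

The remaining single point yields a 6.7 kcal/mol barrier at ωB97M-V/def2-TZVP//B3LYP-D3(BJ)/def2-SVP in the gas phase, in electronic energy, above the separated molecules. Its figure for the whole step is a -114.9 kcal/mol reaction energy at ωB97M-V/def2-TZVP//B3LYP-D3(BJ)/def2-SVP in the gas phase, in electronic energy, between the separate, relaxed molecules of the two sides. Going from B3LYP-D3(BJ)/def2-SVP to ωB97M-V/def2-TZVP//B3LYP-D3(BJ)/def2-SVP, in electronic energy in the gas phase, raises the barrier, counted from the separated molecules, by 4.1 kcal/mol.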